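`[CH:5]#[N+:7][CH2-:2].C[C:4](C)=[CH:9]C(F)F`

The bonds to make are C5-C4 and C2-C9, in the step `[CH:5]#[N+:7][CH2-:2].C[C:4](C)=[CH:9]C(F)F>>C[C:4]1(C)[CH:5]=[N:7][CH2:2][C@@H:9]1C(F)F`. No bond is drawn as breaking. As drawn, from left to right, this step is a 1,3-dipolar cycloaddition of a nitrile ylide to an alkene.

Read the left side atom by atom. C5 carries one hydrogen and is triply bonded to N7, which bears the formal positive charge. N7 is also bonded to C2, a methylene end that bears the formal negative charge. So this molecule is a chain of three heavy atoms, C5, N7 and C2, and its two outer atoms take on the new bonds.

In the other molecule C4 carries two methyl groups and is doubly bonded to C9, which bears one hydrogen and the difluoromethyl group. C4-C9 drops to a single bond. Neither reactant holds a ring.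

The product is drawn with a five-membered ring that holds one nitrogen atom and a carbon-nitrogen double bond. In it C4 has four carbon neighbours: its two methyl groups, C5 and C9. C9 is drawn as a stereocentre, with one hydrogen, C4, C2 and the difluoromethyl group around it. N7 bears no formal charge there, and C5 keeps its hydrogen.

To follow C5, C4, C2 and C9 along the path, two conventions are needed. Here the level is B3LYP-D3(BJ)/def2-SVP in the gas phase, energies are told in electronic energy and a barrier is measured from the complex of the two partners, save where something else is named. Charges are IAO charges and bond orders are Wiberg bond orders in the IAO basis.

Look at the pairs C5 with C4 and C2 with C9: 4% into the stretch of the path in which the bonds change, the electronic energy at B3LYP-D3(BJ)/def2-SVP in the gas phase stands at 7.1 kcal/mol above the complex of the two partners; C5-C4 is 2.71 Å long (bond order 0.07), C2-C9 is 2.78 Å long (0.05).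

Where does the transition state lie? The transition state is reached at 32% of the stretch of the path in which the bonds change.

How high is the barrier that these four carbons have to pass? The calculation gives a barrier that comes to 11.3 kcal/mol above the complex of the two partners, in electronic energy at B3LYP-D3(BJ)/def2-SVP in the gas phase. Beside it stands a barrier that comes to 12.6 kcal/mol above the complex of the two partners, in electronic energy at ωB97M-V/def2-TZVP//B3LYP-D3(BJ)/def2-SVP in the gas phase.

Does this transition state count as early or late? Early or late is judged here by the bond orders: on average the two forming bonds have come 24% of their way at the transition state (early under 40%, late over 60%), which makes it early; the place on the way, in per cent of the stretch, is a second measure. Along the path the bonds change in one stage.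

With C5-C4 and C2-C9 as the two bonds to watch, what lengths do they show towards the close of the stretch? 99% into the stretch of the path in which the bonds change, the electronic energy at B3LYP-D3(BJ)/def2-SVP in the gas phase stands at 48.9 kcal/mol below the complex of the two partners; C5-C4 is 1.63 Å long (bond order 0.93), C2-C9 is 1.76 Å long (0.91).

At 99% of that stretch the path is not yet at its end: the energy there lies 14.6 kcal/mol above the minimum at the product end of the path. The step as a whole comes with a reaction energy of -63.5 kcal/mol between the minima at the two ends of the path, in electronic energy at B3LYP-D3(BJ)/def2-SVP in the gas phase. B3LYP-D3(BJ)/def2-SVP puts this step's reaction energy too high: on the same geometries ωB97M-V/def2-TZVP gives -71.0 kcal/mol.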